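Two groups flank the reacting atoms in `c1ccc(C[C:7](=[O:4])[N-:5][N+:3]#[C:6]c2ccccc2)cc1>>c1ccc(C[c:7]2[o:4][c:6](-c3ccccc3)[n:3][n:5]2)cc1`: a benzyl group on the carbonyl carbon C7 and a phenyl group on C6. As drawn, from left to right, this step is a ring closure of an N-acyl nitrile imine to a 1,3,4-oxadiazole.

The reactant `[O:4]=[C:7](Cc1ccccc1)[N-:5][N+:3]#[C:6]c1ccccc1` is an open chain between these two groups, and its backbone runs O4, C7, N5, N3, C6. C7 is attached to the methylene carbon of the benzyl group, carries a double bond to O4 and a single bond to N5. N5 bears a formal negative charge and has no hydrogen. N3, its neighbour, bears a formal positive charge and carries a triple bond to C6. C6 stands at the other end of the backbone, where it is attached directly to the phenyl group. The two formal charges cancel, and the molecule as drawn is neutral overall. O4 and C6 are the two ends of the backbone, with no bond between them in the reactant.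

One new bond is drawn: C6-O4 forms between those two ends and closes a ring. No bond is drawn as breaking, and N5 and N3 remain joined. Three bonds change order. With the ring written in alternating bonds, N5-C7 rises to a double bond, C7-O4 drops to a single bond, and C6-N3 drops to a double bond. No bond within the benzyl or phenyl group is among those that change.

The product `c1ccc(C[c:7]2[n:5][n:3][c:6](-c3ccccc3)[o:4]2)cc1` holds a new five-membered ring of C7, O4, C6, N3 and N5, in which O4 bridges C7 and C6, both nitrogens are free of formal charge, C7 keeps the benzyl group and C6 keeps the phenyl group.

Barriers from the reactant at its lowest located minimum, in electronic energy, in the gas phase, on geometries optimised at B3LYP-D3(BJ)/def2-SVP. Between B3LYP/def2-SVP and B3LYP-D3(BJ)/def2-SVP this step's barrier moves by -1.2 kcal/mol: from 7.5 kcal/mol to 6.3 kcal/mol. In its class, 44 steps computed alike, the same change comes to -1.2 kcal/mol in the median and to between -1.3 kcal/mol and -0.9 kcal/mol in eight of ten: this step lies inside that span. What to allow for on a next step of this class computed alike: 0.3 kcal/mol around the barrier at B3LYP/def2-SVP with the class's median added, as in eight of ten or more of these steps. For this step too the sum came within the allowance: 6.3 kcal/mol, 0.0 kcal/mol from its barrier at B3LYP-D3(BJ)/def2-SVP.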